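Two new bonds have to be made in `CC[C:7](C(=O)OC)=[N+:2]=[N-:6].OC[C:4]#[CH:8]>>CC[C@@:7]1(C(=O)OC)[N:2]=[N:6][CH:8]=[C:4]1CO`: C7-C4 and N6-C8. They join the two ends of the chain C7, N2, N6 in `CC[C:7](C(=O)OC)=[N+:2]=[N-:6]` to the two carbons of the triple bond in `OC[C:4]#[CH:8]`. No pair of atoms loses its connection; what has to be given up is multiple bonding. C7-N2 drops to a single bond, and C4-C8 goes from a triple to a double bond. The new ring holds the atoms C7, N2, N6, C8 and C4, and at the transition state of every member the reacting atoms form a ring of five atoms.

The diazo partner is the same throughout: C7 carries an ethyl group and the methyl ester group, N2 is the inner nitrogen, and N6 the terminal one. What differs is the group on C4, and it stands directly on a reacting atom. C4 is the alkyne carbon that ends up bonded to C7, the carbon with the ethyl and ester groups, and C8, which bears a hydrogen in every member, ends up bonded to N6. In each product the group stays on the ring carbon C4, at the double bond C4-C8, as in `CC[C@:7]1(C(=O)OC)[N:2]=[N:6][CH:8]=[C:4]1OC`. The six members fall into three pairs by the atom that links the group to C4. In the hydroxymethyl member `C#CCO` and the methyl member `C#CC` that atom is a carbon, and the hydroxymethyl group has an oxygen on that carbon. In the chloro member `C#CCl` and the bromo member `C#CBr` it is a halogen, which ends the group. In the methylthio member `C#CSC` and the methoxy member `C#COC` it is a sulfur and an oxygen, each bearing a methyl group.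

Open at this point are the height of the climb in each member and the quantity, if there is one, that changes along with it from member to member. For these heights, here the level is ωB97M-V/def2-TZVP//B3LYP-D3(BJ)/def2-SVP in the gas phase, energies are told in electronic energy and a barrier is measured from the separated molecules, save where something else is named. Starting with the pair that has carbon on C4, the barrier in electronic energy above the separated molecules at ωB97M-V/def2-TZVP//B3LYP-D3(BJ)/def2-SVP in the gas phase for the methyl member, 19.0 kcal/mol, is higher than that for the hydroxymethyl member, 16.6 kcal/mol. The two halogen members stand side by side: the barrier in electronic energy above the separated molecules at ωB97M-V/def2-TZVP//B3LYP-D3(BJ)/def2-SVP in the gas phase for the chloro member, 17.1 kcal/mol, and that for the bromo member, 16.4 kcal/mol, are about the same. For the pair with sulfur and oxygen on C4, the barrier in electronic energy above the separated molecules at ωB97M-V/def2-TZVP//B3LYP-D3(BJ)/def2-SVP in the gas phase for the methylthio member, 15.6 kcal/mol, and that for the methoxy member, 16.2 kcal/mol, are about the same. The series as a whole covers a range of 3.4 kcal/mol between the lowest and the highest value of the barrier in electronic energy above the separated molecules at ωB97M-V/def2-TZVP//B3LYP-D3(BJ)/def2-SVP in the gas phase in the series.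

The next quantity is the energy of the whole step, from the two molecules to the ring. In rising order of the reaction energy in electronic energy between the separate, relaxed molecules of the two sides at ωB97M-V/def2-TZVP//B3LYP-D3(BJ)/def2-SVP in the gas phase: the methoxy member, -59.1 kcal/mol; the bromo member, -54.1 kcal/mol, and the chloro member, -53.5 kcal/mol, about the same; the methylthio member, -51.3 kcal/mol, and the hydroxymethyl member, -51.2 kcal/mol, about the same; the methyl member, -48.5 kcal/mol.

How far have the two new bonds come at the transition state? The charges are IAO charges and the bond orders are of Wiberg's kind, in the IAO basis, at B3LYP-D3(BJ)/def2-SVP. In the calculation, the transition state is early in all six members. At the transition state of the methyl member, N6-C8 and C7-C4 are about equally far along, and C7-C4 and N6-C8 are about equally far along at the transition state of the hydroxymethyl member. At the transition state of the methylthio member, N6-C8 and C7-C4 are about equally far along. For the oxygen on C4, C7-C4 has made 29% of its change in bond order at the transition state of the methoxy member, and N6-C8 has made 23% of its change in bond order. Among the halogens, C7-C4 has made 28% of its change in bond order at the transition state of the chloro member, and N6-C8 has made 25% of its change in bond order. The bromine case reads alongside it: C7-C4 has made 28% of its change in bond order at the transition state of the bromo member, and N6-C8 has made 24% of its change in bond order.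

The distance across the forming bond to C8 gives a second view of the same point on the path. In rising order of the length of N6-C8 at the transition state: the methylthio member, 2.16 Å, and the methyl member, 2.17 Å, and the hydroxymethyl member, 2.18 Å, about the same; the bromo member, 2.26 Å, and the chloro member, 2.26 Å, about the same; the methoxy member, 2.30 Å.

The varied group is bonded to C4, and C8 is the neighbour of C4 in the former triple bond. What charge do these two carbons bear at the transition state? In rising order of the charge on C8 at the transition state: the methoxy member, -0.35 e; the methylthio member, -0.26 e, and the chloro member, -0.25 e, and the bromo member, -0.24 e, and the hydroxymethyl member, -0.24 e, and the methyl member, -0.24 e, about the same. In rising order of the charge on C4 at the transition state: the methylthio member, -0.23 e; the bromo member, -0.20 e; the chloro member, -0.13 e; the hydroxymethyl member, -0.08 e; the methyl member, -0.04 e; the methoxy member, 0.12 e.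

Does the barrier go along with the charge on C4? Among the six members, in five of the six pairs that differ in both, the lower barrier in electronic energy above the separated molecules at ωB97M-V/def2-TZVP//B3LYP-D3(BJ)/def2-SVP in the gas phase goes with the more negative charge on C4 at the transition state, in the other one with the more positive.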